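`C[C:4]1=[N+:1]([O-:9])CCC1.C/[CH:2]=[CH:3]/C(F)(F)F`

C4 of the ring in `C[C:4]1=[N+:1]([O-:9])CCC1` carries a methyl group and is double-bonded to N1, and N1 bears the oxygen O9. In `C/[CH:2]=[CH:3]/C(F)(F)F`, C2 carries a methyl group and C3 a trifluoromethyl group. Drawn as a whole, the step is `C[C:4]1=[N+:1]([O-:9])CCC1.C/[CH:2]=[CH:3]/C(F)(F)F>>C[C@:4]12CCC[N:1]1[O:9][C@H:3](C(F)(F)F)[C@H:2]2C`.

As drawn, from left to right, this step is a 1,3-dipolar cycloaddition of a nitrone to an alkene.

Which bonds change? C4-C2 forms and O9-C3 forms. C4-N1 drops to a single bond, and C2-C3 drops to a single bond. The transition state is endo. Endo and exo go by the alkene's methyl group here, and not by its trifluoromethyl group.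

How high should the barrier be, judged from the structures alone? The forecaster reasoned that the methyl group on C4 and the substituents on both alkene carbons would hinder both new bonds. It reasoned that the rigid nitrone ring would have limited room to give way. It expected a barrier above that of a simple nitrone adding to a terminal alkene.

How much energy should the step release? The forecaster reasoned that trading two pi bonds for two sigma bonds should make the reaction clearly downhill. It expected the fused bicyclic system and the new quaternary centre to trim that gain. It expected the lost charge delocalisation of the nitrone to cost something too.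

Now the calculation. Throughout, energies are given in electronic energy at ωB97M-V/def2-TZVP//B3LYP-D3(BJ)/def2-SVP in the gas phase and a barrier is counted from the separated molecules, unless something else is named. For this saddle point the calculation gives a barrier of 15.8 kcal/mol above the separated molecules, in electronic energy at ωB97M-V/def2-TZVP//B3LYP-D3(BJ)/def2-SVP in the gas phase. The blind forecast of 19.0 kcal/mol for the barrier in electronic energy above the separated molecules at ωB97M-V/def2-TZVP//B3LYP-D3(BJ)/def2-SVP in the gas phase proved 3.2 kcal/mol too high.

Does that figure depend on the kind of energy? Zero-point energy is the vibrational energy that a molecule keeps even at absolute zero. With that term included, the saddle point shows a barrier of 17.6 kcal/mol above the separated molecules, in electronic energy with zero-point energy at ωB97M-V/def2-TZVP//B3LYP-D3(BJ)/def2-SVP in the gas phase. Enthalpy brings a barrier of 16.7 kcal/mol above the separated molecules, in enthalpy at ωB97M-V/def2-TZVP//B3LYP-D3(BJ)/def2-SVP in the gas phase. Free energy comes next, with a barrier of 31.9 kcal/mol above the separated molecules, in free energy (harmonic, 1 atm) at ωB97M-V/def2-TZVP//B3LYP-D3(BJ)/def2-SVP in the gas phase. Treating the low modes separately gives a barrier of 32.3 kcal/mol above the separated molecules, in free energy (low modes after Grimme, 1 atm) at ωB97M-V/def2-TZVP//B3LYP-D3(BJ)/def2-SVP in the gas phase. The standard state is the remaining choice. The harmonic treatment then has a barrier of 30.0 kcal/mol above the separated molecules, in free energy (harmonic, 1 M) at ωB97M-V/def2-TZVP//B3LYP-D3(BJ)/def2-SVP in the gas phase, and the Grimme treatment has a barrier of 30.4 kcal/mol above the separated molecules, in free energy (low modes after Grimme, 1 M) at ωB97M-V/def2-TZVP//B3LYP-D3(BJ)/def2-SVP in the gas phase.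

Does it depend on the functional? Keeping the structures of the saddle point and of the minima on both sides as B3LYP-D3(BJ)/def2-SVP gave them, the barrier in electronic energy above the separated molecules in the gas phase is 10.1 kcal/mol at B3LYP-D3(BJ)/def2-SVP, 10.7 kcal/mol at M06-2X/6-31G(d), 9.2 kcal/mol at PBE0-D3(BJ)/def2-SVP, 18.5 kcal/mol at ωB97X-D/def2-TZVP and 15.8 kcal/mol at ωB97M-V/def2-TZVP. Taken one at a time, from B3LYP-D3(BJ)/def2-SVP to M06-2X/6-31G(d)//B3LYP-D3(BJ)/def2-SVP the barrier, counted from the separated molecules, moves by 0.6 kcal/mol: the two values count as about the same; both barriers are in electronic energy in the gas phase. Next, from B3LYP-D3(BJ)/def2-SVP to PBE0-D3(BJ)/def2-SVP//B3LYP-D3(BJ)/def2-SVP the barrier, counted from the separated molecules, moves by 0.9 kcal/mol: the two values count as about the same; both barriers are in electronic energy in the gas phase. Then, from B3LYP-D3(BJ)/def2-SVP to ωB97X-D/def2-TZVP//B3LYP-D3(BJ)/def2-SVP the barrier, counted from the separated molecules, rises by 8.4 kcal/mol; both barriers are in electronic energy in the gas phase.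

What does a surrounding medium do? Two media remain, each in two models. Going from the gas phase to a conductor-like polarizable continuum model of acetonitrile at B3LYP-D3(BJ)/def2-SVP, in electronic energy, raises the barrier, counted from the separated molecules, by 3.1 kcal/mol. Alongside that, going from the gas phase to the SMD (solvation model based on density) continuum model of acetonitrile at B3LYP-D3(BJ)/def2-SVP, in electronic energy, raises the barrier, counted from the separated molecules, by 2.9 kcal/mol. For the other medium, going from the gas phase to a conductor-like polarizable continuum model of toluene at B3LYP-D3(BJ)/def2-SVP, in electronic energy, raises the barrier, counted from the separated molecules, by 1.7 kcal/mol. Its second model tells the same way: going from the gas phase to the SMD (solvation model based on density) continuum model of toluene at B3LYP-D3(BJ)/def2-SVP, in electronic energy, raises the barrier, counted from the separated molecules, by 2.6 kcal/mol.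

Where does the step lead? The path delivers a -29.4 kcal/mol reaction energy between the separate, relaxed molecules of the two sides, in electronic energy at ωB97M-V/def2-TZVP//B3LYP-D3(BJ)/def2-SVP in the gas phase. It also shows a -18.1 kcal/mol reaction energy between the minima at the two ends of the path, in electronic energy at ωB97M-V/def2-TZVP//B3LYP-D3(BJ)/def2-SVP in the gas phase. It further shows a -9.9 kcal/mol reaction energy between the minima at the two ends of the path, in electronic energy at B3LYP-D3(BJ)/def2-SVP in the gas phase. The blind forecast of -27.0 kcal/mol for the reaction energy in electronic energy between the separate, relaxed molecules of the two sides at ωB97M-V/def2-TZVP//B3LYP-D3(BJ)/def2-SVP in the gas phase proved 2.4 kcal/mol too high.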